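`CC[C:3]1=[CH:5][S:4][C:2](C)(C)[CH:7]=[CH:8]1>>CC/[C:3]([CH:5]=[S:4])=[CH:8]/[CH:7]=[C:2](C)C`

`CC(C)O[C:3]1=[CH:5][S:4][C:2](C)(C)[CH:7]=[CH:8]1>>CC(C)O/[C:3]([CH:5]=[S:4])=[CH:8]/[CH:7]=[C:2](C)C`

As drawn, from left to right, either reaction is a six-electron ring opening of a 2H-thiopyran, in which the bond from sulfur to the saturated ring carbon breaks, to an open-chain thiocarbonyl compound with a cis middle double bond.

What stays the same in the ethyl member and the isopropoxy member is the ring and every reacting atom. Each reactant is a six-membered ring of one sulfur and five carbons. S4 is joined to C5 and to C2; C2 is the saturated ring carbon and carries two methyl groups; one ring double bond lies between C3 and C5, the other between C7 and C8. S4-C2 breaks, and no new bond forms between atoms that were apart. In the same step, S4-C5 rises to a double bond, C2-C7 rises to a double bond and C8-C3 rises to a double bond, while C7-C8 drops to a single bond and C3-C5 drops to a single bond. The one group that is changed sits on C3: an ethyl group in the ethyl member, and in the isopropoxy member an isopropoxy group joined to C3 through its oxygen. C3 is neither end of the breaking bond; it lies two bonds from S4 and three from C2, and both of its ring bonds change order. Each product is an open chain running S4, C5, C3, C8, C7, C2, with the thiocarbonyl sulfur at one end, the two methyl groups on C2 at the other, and the changed group as a branch on C3.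

A barrier means, for both members, the height above the reactant at its lowest located minimum; the barriers are given in electronic energy, in the gas phase; two barriers that lie 1.0 kcal/mol or less apart count as too close to call; the geometries come from B3LYP-D3(BJ)/def2-SVP for both levels.

At M06-2X/def2-TZVP the barrier is 31.4 kcal/mol for the ethyl member and 32.2 kcal/mol for the isopropoxy member: 0.8 kcal/mol apart, and so too close to call.

The ethyl member comes to a barrier of 32.9 kcal/mol at ωB97M-V/def2-TZVP, the isopropoxy member to one of 34.0 kcal/mol; between the two lies a gap of 1.1 kcal/mol, the ethyl member being the lower.

The barriers move by +1.5 kcal/mol for the ethyl member and by +1.8 kcal/mol for the isopropoxy member between M06-2X/def2-TZVP and ωB97M-V/def2-TZVP; the gap between the two, counted as the isopropoxy member's barrier less the ethyl member's, changes from +0.8 kcal/mol to +1.1 kcal/mol, by 0.3 kcal/mol.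

Taking the counted pairs of the class together, 263 pairs of 242 reactions, 1.2 kcal/mol is the median size of a barrier's move and 0.2 kcal/mol that of a gap's; eight of ten gaps move by 0.4 kcal/mol or less; among the 154 pairs with a called gap at M06-2X/def2-TZVP the order is the same at ωB97M-V/def2-TZVP for 148, the other way round for none and too close to call for 6; this pair is among those counted.

Where a further pair of the class comes in, take the gap at M06-2X/def2-TZVP as the estimate of the gap at ωB97M-V/def2-TZVP, usually to within 0.4 kcal/mol; against a gap's 0.2 kcal/mol, a barrier's own median move is 1.2 kcal/mol: twice as much or more; these numbers leave aside how near either level comes to the truth.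

For this pair the gap's move is 0.3 kcal/mol: within the 0.4 kcal/mol that covers eight cases of ten; and an order that cannot be called at M06-2X/def2-TZVP is called at ωB97M-V/def2-TZVP: the lower barrier is the ethyl member's.

How often such an estimate holds was counted on some computed cases of the class; for further cases it may hold less often.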